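A: Start with what the forecaster could see. It had the drawn reactant `C#C[CH:7]([NH2:2])[CH:5](N)[C:4](=O)O`, the two products `C#C/[CH:7]=[CH:5]\N` and `O=[C:4](O)[NH2:2]`, the list of bonds that change, and the method that was asked about. It had no geometry, no energy and no bond order.

B: What do the drawings alone say?

A: The amino nitrogen N2 sits on C7, and the carboxyl carbon C4 sits on the neighbouring C5. C4-N2 forms, C5-C4 breaks and C7-N2 breaks. The atoms N2, C7, C5 and C4 make up the ring of four reacting atoms, and no hydrogen changes its place.

B: How did the reasoning go from there to a barrier?

A: The forecaster reasoned that an exchange of bonds around so small a ring forces the orbitals into poor overlap. It expected a costly climb for that reason. The forecaster thought that the carbonyl group on C4 would help somewhat, since nitrogen could approach that carbon as a nucleophile. It also expected the alkyne and the amino group on C5 to stabilise the developing double bond.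

B: And the geometry?

A: The forecaster pictured the new bond to nitrogen as partly made but still long. It expected the bond from C5 to the carboxyl carbon to be clearly stretched. The forecaster argued that bond making and bond breaking would be coupled and that the overall energy change would be small, so it expected a central transition state.

B: Then to the optimised saddle point. Where does the new bond stand?

A: The structure has C4-N2 measuring 1.53 Å at the transition state. The forecast of 1.90 Å for C4-N2 was 0.37 Å too long.

B: What about the carbon-carbon bond that goes?

A: It starts with C5-C4 measuring 1.53 Å at the reactant end of the path, and at the saddle point the geometry shows C5-C4 measuring 1.87 Å at the transition state. On that distance, the forecast of 2.10 Å for C5-C4 was 0.23 Å too long.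

B: The third bond had no number attached, but I would like to see it.

A: The same geometry has C7-N2 measuring 2.03 Å.

B: Lengths are one measure. How far have the bonds come electronically?

A: A word on definitions: the bond orders are of Wiberg's kind, in the IAO basis and the charges are IAO charges, at B3LYP-D3(BJ)/def2-SVP. By that count, C4-N2 has covered 69% of the way to its product bond order at the transition state, and C5-C4 has covered 45% of the way to its product bond order.

B: And the bond from C7 to nitrogen?

A: C7-N2 has covered 61% of the way to its product bond order. Between the two breaking bonds, the bond order of C7-N2 at the transition state, 0.40, is smaller than that of C5-C4, 0.51.

B: Does the path show separate phases?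

A: Along the path the bonds change in one stage, and along the path C5-C4 lags behind C4-N2.

B: Now the overall position of the saddle point.

A: On average the three forming and breaking bonds stand at 58% of their change in bond order at the transition state. Regarding its place on the path, the blind forecast that the transition state would be central holds: the transition state is central.

B: That leaves the energies. From where are they counted?

A: The convention is this: barriers are counted from the minimum at the reactant end of the path; unless something else is named they are given in electronic energy, in the gas phase, at ωB97M-V/def2-TZVP//B3LYP-D3(BJ)/def2-SVP. The two ends of the path are separated by a reaction energy in electronic energy between the minima at the two ends of the path at ωB97M-V/def2-TZVP//B3LYP-D3(BJ)/def2-SVP in the gas phase that comes to -14.9 kcal/mol.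

B: And the height of the saddle point, with more than one functional if you have them?

A: On the geometry's own method the calculation gives a barrier in electronic energy above the minimum at the reactant end of the path at B3LYP-D3(BJ)/def2-SVP in the gas phase that comes to 62.6 kcal/mol. A second functional yields a barrier in electronic energy above the minimum at the reactant end of the path at M06-2X/def2-TZVP//B3LYP-D3(BJ)/def2-SVP in the gas phase that comes to 69.0 kcal/mol. The reference method returns a barrier in electronic energy above the minimum at the reactant end of the path at ωB97M-V/def2-TZVP//B3LYP-D3(BJ)/def2-SVP in the gas phase that comes to 68.5 kcal/mol. The blind forecast of 55.0 kcal/mol for the barrier in electronic energy above the minimum at the reactant end of the path at ωB97M-V/def2-TZVP//B3LYP-D3(BJ)/def2-SVP in the gas phase was 13.5 kcal/mol too low.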